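How high is the barrier when the piperidine ring of this compound leaves its chair? The drawing answers part of that question and leaves the rest open: `c1(N2C[C@H](C)[N:7]([CH:4]3[CH2:5][CH2:1][N:6](Cc4[nH]ccc4)[CH2:3][CH2:2]3)CC2)c(Cl)cc(C(NC)=O)cn1`. The step is a piperidine ring moving out of its chair. The ring runs through the atoms C2-C3-N6-C1-C5-C4, and the bond from C4 to C2 closes it. A neural network potential named OrbMol v2 produced both energies and geometries. Two groups sit on the moving ring, at opposite positions. C4 carries N7 of a piperazine ring, which bears a methyl group on the stereogenic carbon beside N7. The far nitrogen of that piperazine is attached to a pyridine ring, which carries a chlorine and a methyl amide. N6 carries a methylene group leading to a pyrrole ring. These outer rings lie beside the motion and form no part of the folding atoms.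

Which way does N7 point from C4 at the start, and what form does the ring reach? Does N6 keep its shape along the way, and how deep does the pucker go? N7 on C4 is equatorial in the starting chair. A chair stands at the start and a twist-boat at the end. In the chair the angle sum at N6 is about 345°, at the saddle point 344°, in the twist-boat about 340°. The total pucker of the ring moves from 0.54 Å through 0.55 Å at the transition state to 0.75 Å.

The measure is gas-phase electronic energy, from the starting form, unless noted. The ring makes a climb of 10.9 kcal/mol in electronic energy to the saddle point and faces a free energy barrier of 10.9 kcal/mol at 298 K (low modes after Grimme). The barrier belongs to one initial conformer. Counted from the start, the final form is 4.1 kcal/mol higher in electronic energy. The potential was fitted to ωB97M-V with def2-TZVPD. The free energy of the step at 298 K comes to 3.7 kcal/mol. The twist-boat holds the ring behind 6.8 kcal/mol in electronic energy for the reverse step. This is the first leg of a ring inversion; the way on to the other chair was not computed.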